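Start with what you can read off the drawing, the groups on and next to the reacting atoms: `C[Se@:4]([CH2:2][C:8](c1c(F)c(F)c(F)c(F)c1F)=[CH2:6])=[O:5]>>C[Se:4][O:5][CH2:6][C:8](c1c(F)c(F)c(F)c(F)c1F)=[CH2:2]`. As drawn, from left to right, this step is a [2,3]-sigmatropic rearrangement of an allylic sulfoxide or selenoxide (the Mislow-Evans type). What do you see on the left? The reactant is a selenoxide: Se4 carries a methyl group, the oxygen O5 through a double bond, and the methylene carbon C2. Next to C2 stands C8, and C8 carries a pentafluorophenyl group and a double bond to the methylene end C6. That aryl group is a six-membered carbon ring with fluorine on all five free positions. The drawing gives Se4 a defined configuration. And on the right? The product is a chain that runs from the methyl group to Se4, from Se4 to O5, from O5 to C6 and from C6 to C8, and it has no configuration drawn at Se4. Which bonds change? C6-O5 forms, joining the oxygen to the methylene end of the double bond. C2-Se4 breaks, and C2 leaves the selenium. Se4-O5 drops to a single bond. C6-C8 drops to a single bond, and C8-C2 rises to a double bond. C2 is the methylene end in the product. How many atoms take part? At the saddle point, Se4, C2, C8, C6 and O5 form a ring of five atoms. Every barrier is taken from the reactant at its lowest located minimum; a solvent model enters by single points alone, on the geometries optimised in the gas phase; barriers are told in electronic energy, at B3LYP-D3(BJ)/def2-SVP. For this step a barrier of 10.3 kcal/mol in the gas phase stands beside one of 11.4 kcal/mol in a conductor-like polarizable continuum model of toluene: a change of +1.1 kcal/mol. With 157 steps of this class counted, the median of the shifts is +1.5 kcal/mol, and +1.0 kcal/mol to +1.8 kcal/mol is the span of eight in ten; this step is one of the counted; it lies within that span. Where a further step of this class comes in, its barrier in the gas phase plus 1.5 kcal/mol stands for the one in the conductor-like model of toluene; the margin on that is 0.5 kcal/mol, the span's greatest distance from the median; the margin is as wide as the shift scatters in the class and says nothing of a model's accuracy. Carried out on this step, the rule gives 10.3 kcal/mol plus 1.5 kcal/mol, that is 11.8 kcal/mol, while the conductor-like model of toluene gives 11.4 kcal/mol, a distance of 0.4 kcal/mol, inside the margin; the barrier in the gas phase, left as it is, lies 1.1 kcal/mol from the value computed in the conductor-like model of toluene.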